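Look first at what sits on the reacting atoms. In the ketene `O=[C:8]=[CH:7]C(F)(F)F`, C8 carries the carbonyl oxygen, and C7 carries a hydrogen and the trifluoromethyl group. In the aldehyde `COC(=O)OC[CH:9]=[O:2]`, C9 carries a hydrogen and a methylene group that leads on to the methyl carbonate, and O2 is the aldehyde oxygen. Which bonds have to change? C7-C9 and C8-O2 form, C7-C8 drops to a single bond, and C9-O2 drops to a single bond. The two new bonds close a ring: the product `COC(=O)OC[C@H]1OC(=O)[C@@H]1C(F)(F)F` is a four-membered lactone.

What would you expect from these structures alone? The forecaster reasoned that the trifluoromethyl group would drain density from the ketene and make C8 strongly electrophilic. It reasoned that O2 would be the most nucleophilic site of the aldehyde, and that O2 would attack C8 at first contact. That attack should build up negative charge on C7 and positive charge on C9. C7 would then swing in and close C7-C9 only once this polarization had developed. The forecaster concluded that C8-O2 would change before C7-C9. It expected a path in two stages: oxygen-carbon bonding with charge separation, then closure of the carbon-carbon bond. The transition state should stand near the middle of the path. The forecaster argued that the trifluoromethyl group would lower the ketene's empty orbital and stabilise the charge on C7; it expected a moderate barrier from the encounter complex.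

Now follow the reaction along its path. You will watch two things, the energy and the two new bonds. The level is B3LYP-D3(BJ)/def2-SVP in the gas phase and the energies are given in electronic energy, unless something else is named; a barrier is counted from the complex of the two partners. By bond order is meant the Wiberg bond order in the IAO basis.

Where does the transition state lie? The transition state comes at 40% of the stretch of the path in which the bonds change. In the calculation, the climb to it comes out as a 28.3 kcal/mol barrier in electronic energy above the complex of the two partners at B3LYP-D3(BJ)/def2-SVP in the gas phase. Beside it stands a 30.0 kcal/mol barrier in electronic energy above the complex of the two partners at ωB97M-V/def2-TZVP//B3LYP-D3(BJ)/def2-SVP in the gas phase. On the height of that climb, the blind forecast of 22.0 kcal/mol for the barrier in electronic energy above the complex of the two partners at B3LYP-D3(BJ)/def2-SVP in the gas phase lies 6.3 kcal/mol under the calculated value. The blind forecast that the transition state would be central holds: judged by how far the bond changes have come, the transition state is central.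

How long are C7-C9 and C8-O2 a little further on, and how much bond order do they carry? 50% into the stretch of the path in which the bonds change, the electronic energy at B3LYP-D3(BJ)/def2-SVP in the gas phase stands at 26.6 kcal/mol above the complex of the two partners; C7-C9 is 2.20 Å long (bond order 0.53), C8-O2 is 1.55 Å long (0.71). Concerning the sequence of the two bonds, the blind forecast that C8-O2 would change before C7-C9 along the path has the numbers leaning in its favour: they put C8-O2 ahead, though not by enough on every measure for a firm call. And what about the shape of the path as a whole? The forecast that the path would run in two stages does not hold: the path runs in one stage.

What do the same two bonds look like at the product end of the stretch? 98% into the stretch of the path in which the bonds change, the electronic energy at B3LYP-D3(BJ)/def2-SVP in the gas phase stands at 0.3 kcal/mol above the complex of the two partners; C7-C9 is 1.66 Å long (bond order 0.93), C8-O2 is 1.38 Å long (0.99).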